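The reactant `[CH2:1]=[CH:6]/[CH:4]=[CH:5]/COC/[CH:3]=[CH:2]/COC` carries a butadiene unit and an isolated double bond in one chain. The butadiene unit runs from the terminal methylene carbon C1 through C6 and C4 to C5. The isolated double bond lies between C2 and C3. C2 bears a methoxymethyl group. C3 and C5 are linked by a chain of three atoms: a methylene group, an ether oxygen and a second methylene group. With labels the reactant reads `COC/[CH:2]=[CH:3]/COC/[CH:5]=[CH:4]/[CH:6]=[CH2:1]`, and the product is `COC[C@H:2]1[CH2:1][CH:6]=[CH:4][C@H:5]2COC[C@@H:3]21`.

Two bonds form. C1-C2 forms between the diene terminus and the carbon that bears the methoxymethyl group. C5-C3 forms between the two carbons that hold the linking chain. The product has a cyclohexene ring made of the six labelled carbons, fused to a five-membered ring that contains the ether oxygen. Within the carbon ring, C6-C4 rises to a double bond. C1-C6, C4-C5 and C2-C3 each drop to a single bond. The transition state treated here is the trans one.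

From the structures alone, the forecaster judged that neither partner is electronically activated. It reasoned that the reaction should therefore rely on the linking chain to keep diene and alkene near each other. The barrier was expected to lie where unactivated intramolecular cycloadditions usually lie, and the forecaster thought that the trans fusion across a short chain would add to it. The forecaster reasoned that the short chain forces the closure at C5-C3, so that this bond should change before C1-C2. It pictured C1-C2 as delayed by the methoxymethyl group on C2 and by a diene terminus expected to stand farther away. Both bonds were still expected to form in one event with one transition state and no intermediate. The transition state was expected at a central position on the path.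

Two conventions are needed for following the path: energies are given in electronic energy at B3LYP-D3(BJ)/def2-SVP in the gas phase, unless something else is named, and a barrier is counted from the minimum at the reactant end of the path, and by bond order is meant the Wiberg bond order in the IAO basis.

The place to begin is the reactant end of the bond-changing stretch, with attention on the two carbon-carbon contacts that are to become bonds: at 4% of the stretch of the path in which the bonds change the electronic energy at B3LYP-D3(BJ)/def2-SVP in the gas phase is 10.5 kcal/mol above the minimum at the reactant end of the path, with C1-C2 at 2.81 Å (bond order 0.06), C5-C3 at 2.56 Å (0.07). What to look at next is the same pair of contacts in the middle of the stretch, again with their bond orders and the energy. There, at 50% of that stretch the energy is 18.2 kcal/mol, with C1-C2 at 2.29 Å (bond order 0.39), C5-C3 at 2.13 Å (0.41).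

How high is the top of the path? The calculation finds a barrier of 18.4 kcal/mol in electronic energy above the minimum at the reactant end of the path at B3LYP-D3(BJ)/def2-SVP in the gas phase. A single-point energy on the same geometry yields a barrier of 22.9 kcal/mol in electronic energy above the minimum at the reactant end of the path at ωB97M-V/def2-TZVP//B3LYP-D3(BJ)/def2-SVP in the gas phase. On the height, the blind forecast of 26.0 kcal/mol for the barrier in electronic energy above the minimum at the reactant end of the path at B3LYP-D3(BJ)/def2-SVP in the gas phase came out 7.6 kcal/mol too high.

Where the saddle point lies on the path is the next question: the blind forecast that the transition state would be central does not hold: judged by how far the bond changes have come, the transition state is early. The forecast that the path would run in one stage holds: the path has a single stage. As for the sequence of the two new bonds, the forecast that C5-C3 would change before C1-C2 along the path stays open: the calculation does not settle it.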